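Which way round does a diazo compound go onto a trisubstituted ring alkene, and does the arrangement of the two molecules as they meet count for anything?

The partners are the diazo compound `C[CH:4]=[N+:1]=[N-:5]` and the alkene `CC(C)[C:3]1=[CH:6]CCC1`. In the diazo compound, C4 carries a methyl group and one hydrogen, N1 is the central nitrogen with the formal plus charge, and N5 is the terminal nitrogen with the formal minus charge. In the alkene, the ring has five carbons, C3 carries the isopropyl group and C6 carries a hydrogen. C4 and N5 are the two ends that need new partners, and C3 and C6 are the two carbons on offer. That allows two ways of joining them, and each way comes as a pair of stereoisomers, four paths in all.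

Path 3 and path 4 make C4-C6 and N5-C3. Path 3 ends at `CC(C)[C@@:3]12CCC[C@@H:6]1[C@@H:4](C)[N:1]=[N:5]2` and path 4 at `CC(C)[C@:3]12CCC[C@H:6]1[C@@H:4](C)[N:1]=[N:5]2`, with the same atoms joined and a different arrangement in space. Path 1 and path 2 make C4-C3 and N5-C6. Path 1 ends at `CC(C)[C@@:3]12CCC[C@@H:6]1[N:5]=[N:1][C@@H:4]2C` and path 2 at `CC(C)[C@@:3]12CCC[C@@H:6]1[N:5]=[N:1][C@H:4]2C`, again a pair of stereoisomers. On every path two bonds form, C4-N1 drops to a single bond, and C6-C3 drops to a single bond. At each transition state the reacting atoms form a ring of five atoms.

Two questions stay open. How much does the direction of joining count? And within one direction, how much does the choice of stereoisomer count?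

For the progress of each new bond, by bond order is meant the Wiberg bond order in the IAO basis, at B3LYP-D3(BJ)/def2-SVP. On the energy side, unless something else is named, barriers are counted from the separated molecules and given in electronic energy, in the gas phase, at ωB97M-V/def2-TZVP//B3LYP-D3(BJ)/def2-SVP.

Start with C4 coming onto C6. The calculation shows lengths of 2.25 Å for C4-C6 and 2.36 Å for N5-C3 at the transition state of path 3. In terms of bond order, C4-C6 stands at 33% of its change in bond order, and N5-C3 stands at 27% of its change in bond order. This structure has a barrier of 15.5 kcal/mol in electronic energy above the separated molecules at ωB97M-V/def2-TZVP//B3LYP-D3(BJ)/def2-SVP in the gas phase on path 3.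

The partner stereoisomer makes the same two bonds. Its optimised structure has lengths of 2.29 Å for C4-C6 and 2.33 Å for N5-C3 at the transition state of path 4. In terms of bond order, C4-C6 stands at 33% of its change in bond order, and N5-C3 stands at 28% of its change in bond order. This one comes to a barrier of 15.9 kcal/mol in electronic energy above the separated molecules at ωB97M-V/def2-TZVP//B3LYP-D3(BJ)/def2-SVP in the gas phase on path 4.

Now the other direction, with C4 coming onto C3 and N5 onto C6. The optimised structure has lengths of 2.33 Å for C4-C3 and 2.24 Å for N5-C6 at the transition state of path 1. C4-C3 stands at 33% of its change in bond order, and N5-C6 stands at 31% of its change in bond order. Comparing the two bonds, at the transition state of path 1, C4-C3 and N5-C6 are about equally far along. This structure has a barrier of 16.9 kcal/mol in electronic energy above the separated molecules at ωB97M-V/def2-TZVP//B3LYP-D3(BJ)/def2-SVP in the gas phase on path 1.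

Its stereoisomer shows lengths of 2.30 Å for C4-C3 and 2.23 Å for N5-C6 at the transition state of path 2. C4-C3 stands at 35% of its change in bond order, and N5-C6 stands at 32% of its change in bond order. For this pair of bonds, C4-C3 and N5-C6 are about equally far along at the transition state of path 2. The energy here comes to a barrier of 17.5 kcal/mol in electronic energy above the separated molecules at ωB97M-V/def2-TZVP//B3LYP-D3(BJ)/def2-SVP in the gas phase on path 2.

Set side by side, the transition state is early in all four paths.

Back to the pair of stereoisomers that join C4 to C6. The barrier in electronic energy above the separated molecules at ωB97M-V/def2-TZVP//B3LYP-D3(BJ)/def2-SVP in the gas phase of path 3 and that of path 4 lie 0.4 kcal/mol apart, which counts as about the same. Path 3 and path 4 lie too close to name a winner.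

Then the two directions, one pair of paths at a time. Setting path 3 beside path 1, the barrier in electronic energy above the separated molecules at ωB97M-V/def2-TZVP//B3LYP-D3(BJ)/def2-SVP in the gas phase on path 1, 16.9 kcal/mol, is higher than that on path 3, 15.5 kcal/mol. Beside path 2, the barrier in electronic energy above the separated molecules at ωB97M-V/def2-TZVP//B3LYP-D3(BJ)/def2-SVP in the gas phase on path 3, 15.5 kcal/mol, is lower than that on path 2, 17.5 kcal/mol. For path 4 and path 1, the barrier in electronic energy above the separated molecules at ωB97M-V/def2-TZVP//B3LYP-D3(BJ)/def2-SVP in the gas phase on path 4, 15.9 kcal/mol, and that on path 1, 16.9 kcal/mol, are about the same. The four paths span a range of 2.0 kcal/mol between the lowest and the highest value of the barrier in electronic energy above the separated molecules at ωB97M-V/def2-TZVP//B3LYP-D3(BJ)/def2-SVP in the gas phase in the series.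

Now the products. In rising order of the reaction energy in electronic energy between the separate, relaxed molecules of the two sides at ωB97M-V/def2-TZVP//B3LYP-D3(BJ)/def2-SVP in the gas phase: path 3, -44.3 kcal/mol, and path 4, -43.6 kcal/mol, about the same; path 1, -41.1 kcal/mol; path 2, -39.3 kcal/mol.

Does the reaction energy go along with the barrier here?

Among the four paths, in every pair that differs in both, the lower barrier in electronic energy above the separated molecules at ωB97M-V/def2-TZVP//B3LYP-D3(BJ)/def2-SVP in the gas phase goes with the lower reaction energy between the separate, relaxed molecules of the two sides.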